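The step `C[C@@H:5]1[CH2:3][C:6](c2c(F)c(F)c(F)c(F)c2F)=[N:1]1>>C/[CH:5]=[N:1]\[C:6](c1c(F)c(F)c(F)c(F)c1F)=[CH2:3]` has one bond to break, C3-C5, and no new connection between atoms appears. C3-C6 rises to a double bond. N1-C5 rises to a double bond, and C6-N1 drops to a single bond. The step drawn here, read from left to right, is a four-electron ring opening of a 1-azetine. The reactant ring has four atoms. Within it, C5 carries the methyl group and a hydrogen, C3 is a methylene carbon, and C6 carries the pentafluorophenyl group and is doubly bonded to N1. C3 and C5 are thus the two ring carbons that part, while N1 and C6 stay joined. The product is an open chain in which N1 stands between C5 and C6, with C3 as the methylene end on C6 and the methyl group still on C5. C5 is a stereocentre in the reactant and a doubly bonded carbon in the product.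

Several questions stay open from these drawings. How long is C3-C5 at the saddle point? Do the three other bonds change in the same stage as the break, or does the path have separate stages? Do the two parting carbons take up charge? Where between reactant and product does the transition state lie? How high is the barrier, and where does the step end?

The calculation locates a saddle point with a single imaginary frequency of 658i cm-1. The optimised structures contain C3-C5 at 1.56 Å at the reactant end of the path and C3-C5 at 2.16 Å at the transition state. Turning to the bonds, bond orders are Wiberg bond orders in the IAO basis and charges are IAO charges, at B3LYP-D3(BJ)/def2-SVP. The calculation assigns C3-C5 with a bond order of 0.54 at the transition state, C3-C6 with a bond order of 1.32 and N1-C5 with a bond order of 1.36. The fourth changing bond is C6-N1 with a bond order of 1.50. How far has the breaking bond come? C3-C5 stands at 47% of its change in bond order. On the position of the saddle point and the course of the path, the transition state is central, and along the path the bonds change in one stage.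

Next come the charges on the two parting carbons. The reactant has C3 with a charge of -0.29 e at the reactant end of the path and C5 with a charge of 0.03 e. The saddle point has C3 with a charge of -0.35 e at the transition state and C5 with a charge of 0.07 e.

For the energy of the step, energies are given in enthalpy at M06-2X/def2-TZVP//B3LYP-D3(BJ)/def2-SVP in the gas phase, unless something else is named, and a barrier is counted from the minimum at the reactant end of the path. Passage over this saddle point requires a 39.8 kcal/mol barrier in enthalpy above the minimum at the reactant end of the path at M06-2X/def2-TZVP//B3LYP-D3(BJ)/def2-SVP in the gas phase. The step ends with a reaction energy in enthalpy between the minima at the two ends of the path at M06-2X/def2-TZVP//B3LYP-D3(BJ)/def2-SVP in the gas phase that comes to -2.4 kcal/mol.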